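`c1ccc([C:1]2=[C:5](C3CCC3)[C:9](=[O:10])[C:8](=[O:2])[O:4]2)cc1>>[O+:2]#[C-:8].c1ccc([C:1](=[O:4])[C:5](C2CCC2)=[C:9]=[O:10])cc1`

`CC[C:5]1=[C:1](c2ccccc2)[O:4][C:8](=[O:2])[C:9]1=[O:10]>>CC[C:5]([C:1](c1ccccc1)=[O:4])=[C:9]=[O:10].[C-:8]#[O+:2]`

Read from left to right, both reactions drawn here are of one class: each is a loss of carbon monoxide from a furan-2,3-dione to an alpha-oxoketene.

The ring is common to the cyclobutyl member and the ethyl member: five atoms, C1, C5, C9, C8 and O4, with a phenyl group on C1. A double bond joins C1 and C5. C9 carries O10 as a ketone carbonyl. C8 carries O2 as a carbonyl and is also bonded to the ring oxygen O4. The reacting atoms are the same in both members. Two bonds of the ring break, O4-C8 and C8-C9, and C8 leaves with O2, which opens the ring. No new bond forms between atoms that were apart. The bonds that remain are redrawn: C8-O2 rises to a triple bond, O4-C1 rises to a double bond, C9-C5 rises to a double bond, and C5-C1 drops to a single bond.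

The one change is the group on C5: a cyclobutyl ring in the cyclobutyl member, an ethyl group in the ethyl member. C5 keeps all its neighbours, and neither breaking bond touches it. It is bonded to C9, one end of C8-C9, so the group sits on an atom next to one that loses a bond.

Each member gives two products. One is carbon monoxide, made of C8 and O2. The other is an alpha-oxoketene, in which C5 carries the changed group, the ketene carbon C9 with O10, and C1 with its phenyl group and O4.

Both media are asked on one set of geometries, optimised in the gas phase; two barriers that lie 1.0 kcal/mol or less apart count as too close to call; all barriers here are electronic energies from one level, B3LYP-D3(BJ)/def2-SVP; both members' barriers are counted from the reactant at its lowest located minimum.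

In the gas phase one finds a barrier of 34.2 kcal/mol for the cyclobutyl member and of 35.6 kcal/mol for the ethyl member: the two lie 1.4 kcal/mol apart, and the cyclobutyl member has the lower barrier.

In a conductor-like polarizable continuum model of toluene the barrier is 35.8 kcal/mol for the cyclobutyl member and 37.2 kcal/mol for the ethyl member; the cyclobutyl member's is the lower by 1.4 kcal/mol.

Between the gas phase and the conductor-like model of toluene the two barriers move by +1.6 kcal/mol (the cyclobutyl member) and +1.6 kcal/mol (the ethyl member): taken as the ethyl member's barrier less the cyclobutyl member's, the gap is +1.4 kcal/mol before the change and after, no move to the tenth.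

Across 345 counted pairs of 238 reactions in this class, a barrier's move has a median size of 1.6 kcal/mol, a gap's move one of 0.2 kcal/mol, and eight of ten gaps move by no more than 0.5 kcal/mol; among the 196 pairs with a called gap in the gas phase the order is the same in the conductor-like model of toluene for 185, the other way round for none and too close to call for 11; the count holds this pair too.

When a further pair of the class is taken up, the gap in the conductor-like model of toluene is usually found within 0.5 kcal/mol of the gap in the gas phase; a single barrier is another matter: its median move, 1.6 kcal/mol, is at least twice the gap's, 0.2 kcal/mol; these numbers leave aside how near the continuum model comes to the truth.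

With 0.0 kcal/mol, the move of this pair's gap lies within the 0.5 kcal/mol that eight of ten keep; and the order stands: the lower barrier is the cyclobutyl member's in the gas phase and in the conductor-like model of toluene.

How often such an estimate holds was counted on some computed cases of the class; for further cases it may hold less often.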